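`COc1cccc([CH2:4][C:6](=[O:7])[N-:8][O:9][C:3](C)=O)c1`

The methylene carbon C4 of the anion `COc1cccc([CH2:4][C:6](=[O:7])[N-:8][O:9][C:3](C)=O)c1` stands between two groups: a benzene ring that carries a methoxy group, and the carbonyl carbon C6. C6 is double-bonded to O7 and single-bonded to N8, the atom that bears the formal negative charge. N8 has one further neighbour, O9, and O9 is the ester oxygen of an acetyl group whose carbonyl carbon is C3. The overall change as drawn is `COc1cccc([CH2:4][C:6](=[O:7])[N-:8][O:9][C:3](C)=O)c1>>COc1cccc([CH2:4][N:8]=[C:6]=[O:7])c1.C[C:3](=O)[O-:9]`. As drawn, from left to right, this step is a Lossen rearrangement of an O-acyl hydroxamate anion to an isocyanate and a carboxylate ion.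

Reading the two sides against each other, C4-N8 forms, while C4-C6 and N8-O9 break. The methylene group C4, with its ring, passes from C6 to the neighbouring N8, and O9 leaves N8 with C3 attached, as the carboxylate ion `C[C:3](=O)[O-:9]`. The formal negative charge is drawn on N8 on the left and on O9 on the right. C6-N8 rises to a double bond, and the organic product `COc1cccc([CH2:4][N:8]=[C:6]=[O:7])c1` has C6 bound to N8 and O7 by two double bonds, with C4 on N8. The ring and its methoxy group stand the same on both sides of the arrow. What remains open from the drawings is the timing of these changes and the height of the path.

Unless something else is named, barriers are counted from the minimum at the reactant end of the path and given in electronic energy, in a conductor-like polarizable continuum model of water, at B3LYP-D3(BJ)/ma-def2-SVP (with p functions on hydrogen); the geometries were optimised in that medium too. The bond orders are of Wiberg's kind, in the IAO basis. The path runs in one stage. Along that path, the distances to watch are those from N8 to C4 and to O9, and the one between C4 and C6. 25% into the stretch of the path in which the bonds change, the electronic energy at B3LYP-D3(BJ)/ma-def2-SVP (with p functions on hydrogen) in a conductor-like polarizable continuum model of water stands at 20.9 kcal/mol above the minimum at the reactant end of the path; C4-N8 is 2.21 Å long (bond order 0.11), C4-C6 is 1.64 Å long (0.77), N8-O9 is 1.95 Å long (0.53).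

Do N8-O9 and C4-N8 change together or one after the other? Along the path C4-N8 lags behind N8-O9. On the scale of the path, N8-O9 has made half of its change by 29% of the stretch of the path in which the bonds change, and C4-N8 has made half of its change by 58% of that stretch.

Where does the transition state lie on this stretch? 41% of that stretch lies before the transition state. How far have the bonds come at that saddle point? The three forming and breaking bonds have made 48% of their change in bond order at the transition state, on average: by that measure (under 40% early, over 60% late) it is central; where it lies on the way, in per cent of the stretch, is another measure. How does N8-O9 stand there beside C4-N8 and C4-C6? At the transition state, N8-O9 is further along than C4-N8, and at the transition state, N8-O9 is further along than C4-C6. How high is that saddle point? The calculated climb to it comes to a barrier of 25.9 kcal/mol at B3LYP-D3(BJ)/ma-def2-SVP (with p functions on hydrogen) in a conductor-like polarizable continuum model of water, in electronic energy, above the minimum at the reactant end of the path. Beside it stands a barrier of 30.2 kcal/mol at ωB97M-V/def2-TZVP//B3LYP-D3(BJ)/ma-def2-SVP (with p functions on hydrogen) in a conductor-like polarizable continuum model of water, in electronic energy, above the minimum at the reactant end of the path.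

Past the saddle point, attention turns to C4 and N8, the pair of the new bond. 97% into the stretch of the path in which the bonds change, the electronic energy at B3LYP-D3(BJ)/ma-def2-SVP (with p functions on hydrogen) in a conductor-like polarizable continuum model of water stands at 12.5 kcal/mol below the minimum at the reactant end of the path; C4-N8 is 1.53 Å long (bond order 0.87), C4-C6 is 2.15 Å long (0.05), N8-O9 is 2.77 Å long (0.01). The path goes on beyond the point at 97% of that stretch: the energy there is still 20.0 kcal/mol above the minimum at the product end of the path. The step carries a -32.5 kcal/mol reaction energy at B3LYP-D3(BJ)/ma-def2-SVP (with p functions on hydrogen) in a conductor-like polarizable continuum model of water, in electronic energy, between the minima at the two ends of the path.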